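Start with what the forecaster could see, and what stayed hidden. It had the two drawn structures, the list of bonds that change, the level and the medium. It had no energy, no length and no bond order from any calculation.

What do the structures say? The reactant `O=C1C[C:2](=O)[O:9][CH2:5]1` is a ring of five atoms in which O9 links C2 and C5. The product `O=C(C[CH:2]=O)[CH:5]=[O:9]` is an open chain. To get from one to the other, C5-H5 breaks, C2-H5 forms and C2-O9 breaks. O9 stays on C5, and C5-O9 rises to a double bond. The reacting atoms H5, C5, O9 and C2 close a ring of four atoms at the transition state.

How did the forecaster reason from there? The forecaster argued that a hydrogen bridging two atoms in so tight an arrangement would have poor overlap. It reasoned that a carbon-oxygen single bond would be given up while the new double bond was only partly developed. The forecaster judged that the neighbouring ketone would give no direct help. From all this a costly climb was expected. For the geometry, the forecaster assumed that turning the ester into two aldehyde groups would cost energy, and it reasoned that the saddle point should therefore lie toward the product side. You would then expect C2-O9 to be well stretched. You would also expect H5 to sit beyond the midpoint of its transfer, with a short contact to C2.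

Now to the optimised structures, geometry before energy. Where does H5 start? The reactant has a C5-H5 distance of 1.10 Å at the reactant end of the path. At the saddle point you find a C5-H5 distance of 1.36 Å at the transition state and a C2-H5 distance of 1.60 Å. The forecast of 1.35 Å for C2-H5 came out 0.25 Å too short. For reference, the finished bond shows a C2-H5 distance of 1.12 Å at the product end of the path.

And the ring bond to oxygen? It begins with a C2-O9 distance of 1.37 Å at the reactant end of the path and reaches a C2-O9 distance of 2.12 Å at the transition state. On this second length, the forecast of 1.95 Å for C2-O9 came out 0.17 Å too short.

How does the molecule move across the top? The saddle point has a single imaginary frequency of 1211i cm-1. Within that motion, of the stretching of the three forming and breaking bonds in the imaginary mode, C2-H5 makes up 62%, and of the stretching of the three forming and breaking bonds in the imaginary mode, C2-O9 makes up 1%.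

Lengths are one measure of how far each bond has come; bond orders are another. A word on definitions: charges are IAO charges and bond orders are Wiberg bond orders in the IAO basis, at B3LYP-D3(BJ)/def2-SVP. Take the three bonds one by one. C2-O9 has made 72% of its change in bond order at the transition state. C5-H5 has made 45% of its change in bond order, and C2-H5 has made 31% of its change in bond order. As for the sequence, along the path C2-H5 lags behind C2-O9, and along the path C5-H5 and C2-H5 change together. The three forming and breaking bonds have made 49% of their change in bond order on average at the transition state. That brings you to the place of the saddle point on the path: the blind forecast that the transition state would be late does not hold: the transition state is central.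

What remains is the height. The convention comes once: what follows is electronic energy at ωB97M-V/def2-TZVP on geometries from B3LYP-D3(BJ)/def2-SVP in the gas phase wherever nothing else is named, with each barrier counted from the minimum at the reactant end of the path. The product end gives a reaction energy of 28.8 kcal/mol in electronic energy between the minima at the two ends of the path at ωB97M-V/def2-TZVP//B3LYP-D3(BJ)/def2-SVP in the gas phase. For the climb itself the calculation finds a barrier of 86.8 kcal/mol in electronic energy above the minimum at the reactant end of the path at ωB97M-V/def2-TZVP//B3LYP-D3(BJ)/def2-SVP in the gas phase. The blind forecast of 78.0 kcal/mol for the barrier in electronic energy above the minimum at the reactant end of the path at ωB97M-V/def2-TZVP//B3LYP-D3(BJ)/def2-SVP in the gas phase came out 8.8 kcal/mol too low.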